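Let us start with what stands on the board. The diene `C/[CH:5]=[CH:6]/[CH:8]=[CH:7]/C#N` carries a methyl group on C5 and a cyano group on C7, one at either end of the four-carbon chain C5, C6, C8, C7. The alkene `N#C[CH:9]=[CH2:2]` has a cyano group on C9, while C2 is a plain methylene end. In the product `C[C@@H:5]1[CH:6]=[CH:8][C@H:7](C#N)[C@H:9](C#N)[CH2:2]1` we find a six-membered ring in which the two cyano-bearing carbons are neighbours and the methylene carbon sits next to the methyl-bearing one.

Reading the two drawings against each other, two bonds form: C5-C2 forms and C7-C9 forms. C5-C6 drops to a single bond, C8-C7 drops to a single bond, and C2-C9 drops to a single bond as well. C6-C8 rises to a double bond. At the saddle point the reacting atoms form a ring of six atoms, and the approach is endo.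

The saddle point and the minima on both sides of it were optimised at B3LYP-D3(BJ)/def2-SVP, and every other level we write down is a single point on those geometries. What we want to know is this: how high is the barrier at each level, what does each level make of the reaction energy, and by how much does each barrier differ from that of the geometry's own level?

We need a convention for that, so we write it in the corner of the board: unless something else is named, an energy here is an electronic energy at B3LYP-D3(BJ)/def2-SVP in the gas phase, and a barrier is counted from the separated molecules.

Now the barriers, one line for all five levels: on the geometries optimised at B3LYP-D3(BJ)/def2-SVP, the saddle point's and those of the minima on both sides, the barrier in electronic energy above the separated molecules in the gas phase comes to 15.3 kcal/mol at B3LYP-D3(BJ)/def2-SVP, 25.5 kcal/mol at B3LYP/def2-SVP, 15.0 kcal/mol at B3LYP-D3(BJ)/6-31G(d), 18.7 kcal/mol at B3LYP-D3(BJ)/def2-TZVP and 19.1 kcal/mol at ωB97X-D/def2-SVP.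

Next we take the reaction energies, going through the levels in that same order. For the geometry's own level we write a -35.6 kcal/mol reaction energy in electronic energy between the separate, relaxed molecules of the two sides at B3LYP-D3(BJ)/def2-SVP in the gas phase. With the dispersion term left out, the calculation has a -26.4 kcal/mol reaction energy in electronic energy between the separate, relaxed molecules of the two sides at B3LYP/def2-SVP//B3LYP-D3(BJ)/def2-SVP in the gas phase. We keep the dispersion term for the next two entries and change the basis set, which brings a -35.4 kcal/mol reaction energy in electronic energy between the separate, relaxed molecules of the two sides at B3LYP-D3(BJ)/6-31G(d)//B3LYP-D3(BJ)/def2-SVP in the gas phase and then a -28.9 kcal/mol reaction energy in electronic energy between the separate, relaxed molecules of the two sides at B3LYP-D3(BJ)/def2-TZVP//B3LYP-D3(BJ)/def2-SVP in the gas phase. The fifth entry in this column is a -44.4 kcal/mol reaction energy in electronic energy between the separate, relaxed molecules of the two sides at ωB97X-D/def2-SVP//B3LYP-D3(BJ)/def2-SVP in the gas phase.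

That leaves the shifts of the barrier. On the dispersion term, at B3LYP-D3(BJ)/def2-SVP, in electronic energy, the D3(BJ) dispersion term lowers the barrier, counted from the separated molecules, by 10.2 kcal/mol. For the first change of basis set, set against B3LYP-D3(BJ)/def2-SVP, B3LYP-D3(BJ)/6-31G(d)//B3LYP-D3(BJ)/def2-SVP moves the barrier, counted from the separated molecules, by 0.2 kcal/mol, which counts as about the same, both in electronic energy in the gas phase. For the second, set against B3LYP-D3(BJ)/def2-SVP, B3LYP-D3(BJ)/def2-TZVP//B3LYP-D3(BJ)/def2-SVP raises the barrier, counted from the separated molecules, by 3.4 kcal/mol, both in electronic energy in the gas phase. And for the remaining level, set against B3LYP-D3(BJ)/def2-SVP, ωB97X-D/def2-SVP//B3LYP-D3(BJ)/def2-SVP raises the barrier, counted from the separated molecules, by 3.8 kcal/mol, both in electronic energy in the gas phase. Outside that comparison, ωB97M-V/def2-TZVP, which benchmarks usually find more accurate, gives this step a barrier of 21.4 kcal/mol and a reaction energy of -39.9 kcal/mol on the same geometries.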